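`[CH2:1]=[CH:8][CH:3]=[CH2:7].C1CC1[CH:2]=[O:4]>>C1CC1[C@@H:2]1[CH2:1][CH:8]=[CH:3][CH2:7][O:4]1`

`Br/[CH:1]=[CH:8]/[CH:3]=[CH2:7].C1CC1[CH:2]=[O:4]>>Br[C@@H:1]1[CH:8]=[CH:3][CH2:7][O:4][C@@H:2]1C1CC1`

Each of the two reactions drawn here, read from left to right, is a hetero-Diels-Alder reaction of a diene with a heterodienophile.

Same in both: the aldehyde partner, cyclopropanecarbaldehyde, a three-membered carbon ring carrying a formyl group, with C2 as the carbonyl carbon and O4 as its oxygen. Also the same is the reacting frame of the other partner, a four-carbon diene chain running C1, C8, C3, C7. Two bonds form in both members: C1-C2 forms between one diene end and the carbonyl carbon, and C7-O4 forms between the other diene end and the oxygen. No bond breaks outright. C2-O4 drops to a single bond, C1-C8 drops to a single bond, C3-C7 drops to a single bond, and C8-C3 rises to a double bond.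

The one changed group sits on C1. In the hydrogen member the diene is plain butadiene, and C1 is a methylene end. In the bromo member a bromine replaces one hydrogen on C1. C1 takes on a new bond in the reaction, and the bromine stands directly on it.

Both products are six-membered rings of five carbons and one oxygen, in the sequence C2, C1, C8, C3, C7, O4, with the cyclopropyl ring on C2. The hydrogen member's product has a ring methylene at C1; the bromo member's product has the bromine on C1, right next to C2.

Every barrier below is an electronic energy in the gas phase; a barrier means, for both members, the height above the separated molecules; no structure is optimised anew for either level: the geometries are those of B3LYP-D3(BJ)/def2-SVP; gaps of 1.0 kcal/mol or less are left uncalled.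

The barriers at M06-2X/def2-TZVP are 28.9 kcal/mol for the hydrogen member and 27.2 kcal/mol for the bromo member: the bromo member has the lower barrier, by 1.7 kcal/mol.

At ωB97M-V/def2-TZVP the barrier is 29.0 kcal/mol for the hydrogen member and 27.1 kcal/mol for the bromo member: the bromo member has the lower barrier, by 1.9 kcal/mol.

The barriers move by +0.1 kcal/mol for the hydrogen member and by -0.1 kcal/mol for the bromo member between M06-2X/def2-TZVP and ωB97M-V/def2-TZVP; the gap, the bromo member's barrier less the hydrogen member's, goes from -1.7 kcal/mol to -1.9 kcal/mol: a move of 0.2 kcal/mol.

Over 527 counted pairs, made of 530 reactions of this class, by size, the median move is 0.5 kcal/mol for a barrier and 0.2 kcal/mol for a gap, and eight gaps of ten move by 0.4 kcal/mol or less; where the gap is called at M06-2X/def2-TZVP, in 379 pairs, the order holds at ωB97M-V/def2-TZVP in 361, turns in none and is too close to call in 18; the count takes in this pair too.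

As for a further pair of this class, the gap at ωB97M-V/def2-TZVP is usually found within 0.4 kcal/mol of the gap at M06-2X/def2-TZVP; a barrier by itself moves by 0.5 kcal/mol in the median, at least twice as far as a gap (0.2 kcal/mol); how true either level is lies outside these numbers.

Worked on this pair: a move of 0.2 kcal/mol, within the allowance of 0.4 kcal/mol; the pair's order holds: the bromo member has the lower barrier at M06-2X/def2-TZVP and at ωB97M-V/def2-TZVP.

How often such an estimate holds was counted on some computed cases of the class; for further cases it may hold less often.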